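`CS(=O)(=O)[N:6]=[N+:9]=[N-:7].c1coc([C:4]#[CH:1])n1`

Look at what stays the same in both reactions. The alkyne is `[CH:1]#[C:4]c1ncco1`, an oxazole ring carrying an ethynyl group, with C4 bonded to the ring and C1 at the terminal end. The other partner is an azide in both cases, a chain of N6, N9 and N7. Here is the methylsulfonyl case as drawn: `CS(=O)(=O)[N:6]=[N+:9]=[N-:7].c1coc([C:4]#[CH:1])n1>>CS(=O)(=O)[n:6]1[n:9][n:7][c:4](-c2ncco2)[cH:1]1`. What has to happen? N6 bonds to C1, N7 bonds to C4, and the product holds a ring of five atoms.

Now the one change. In `CS(=O)(=O)[N:6]=[N+:9]=[N-:7]` N6 carries the methylsulfonyl group, and in `COC[N:6]=[N+:9]=[N-:7]` it carries the methoxymethyl group. Where does that put the change? Directly on a reacting atom: N6 is one end of the new bond N6-C1. N7, the end of the other new bond, lies beyond N9. That leaves you with two questions. What happens to the barrier? And does anything differ at the transition state, around N6 or around N7?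

Unless something else is named, barriers are counted from the separated molecules and given in electronic energy, in the gas phase, at ωB97M-V/def2-TZVP//B3LYP-D3(BJ)/def2-SVP. What does the swap do to the barrier? Going from the methylsulfonyl member to the methoxymethyl member lowers the barrier in electronic energy above the separated molecules at ωB97M-V/def2-TZVP//B3LYP-D3(BJ)/def2-SVP in the gas phase by 2.0 kcal/mol, from 20.3 kcal/mol to 18.3 kcal/mol.

Now the transition states. Take N6-C1, the bond on the atom that carries the group, and set N7-C4 beside it. How long are they with the methylsulfonyl group in place? N6-C1 at the transition state of the methylsulfonyl member, 2.12 Å, is shorter than N7-C4, 2.28 Å. And with the methoxymethyl group on N6? N6-C1 at the transition state of the methoxymethyl member, 2.12 Å, is shorter than N7-C4, 2.30 Å.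

Length is one measure, and bond order is another: the bond orders are of Wiberg's kind, in the IAO basis, at B3LYP-D3(BJ)/def2-SVP. How far has each new bond come by that measure? At the transition state of the methylsulfonyl member, N6-C1 and N7-C4 are about equally far along, and N6-C1 and N7-C4 are about equally far along at the transition state of the methoxymethyl member. Side by side, the two members are about the same in the N6-C1 distance, the N7-C4 distance, the mean share of their change in bond order that the two forming bonds have made and the synchronicity, all at the transition state. Where on the path do these saddle points stand? The transition state is early in both members.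

Then go to the end of the step, with the group now on a ring nitrogen: `CS(=O)(=O)n1cc(-c2ncco2)nn1` and `COCn1cc(-c2ncco2)nn1`. Where do the two reactions finish? The reaction energy in electronic energy between the separate, relaxed molecules of the two sides at ωB97M-V/def2-TZVP//B3LYP-D3(BJ)/def2-SVP in the gas phase for the methoxymethyl member, -78.1 kcal/mol, is lower than that for the methylsulfonyl member, -68.9 kcal/mol.

Does the effect on the barrier hang on the method? For you to judge, the barrier in electronic energy above the separated molecules at B3LYP-D3(BJ)/def2-SVP in the gas phase for the methylsulfonyl member, 14.9 kcal/mol, is higher than that for the methoxymethyl member, 13.2 kcal/mol.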